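Question: for the rearrangement `C=[C:7](C/[C:9](C)=[CH:6]/N)[O:8]N>>C=[C:7]1C[C@@:9]1(C)[C@H:6](N)[O:8]N`, trace the path from reactant to product, say where the transition state lies, in what sequence the bonds change, and how high the barrier is.

Answer. Start with the reactant, `C=[C:7](C/[C:9](C)=[CH:6]/N)[O:8]N`, with every bond as drawn. C7 is a vinylic carbon: it carries a terminal methylene group by a double bond, the oxygen O8, and a methylene bridge. O8 bears an amino group on its other side. The methylene bridge leads to C9, which carries a methyl group and is doubly bonded to C6. C6 holds one hydrogen and an amino group. In the product, `C=[C:7]1C[C@@:9]1(C)[C@H:6](N)[O:8]N`, C7 and C9 are joined directly, so that these two carbons and the bridging methylene make a ring of three atoms, with the exocyclic methylene group still on C7. O8 has left C7 and now sits on C6, taking its amino group along.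

From the two drawings the list of changes can be read off. C7-C9 forms. C6-O8 forms. C7-O8 breaks. C9-C6 drops to a single bond. The four reacting atoms, C7, C9, C6 and O8, make up a ring of four atoms at the transition state. Three things are open. Where on the path does the transition state lie? Which of the two new bonds changes first? How high is the barrier?

Two conventions are needed for what comes next: bond orders are Wiberg bond orders in the IAO basis, and what follows is electronic energy at B3LYP-D3(BJ)/def2-SVP in the gas phase wherever nothing else is named, with each barrier counted from the minimum at the reactant end of the path.

Look now at the start of the stretch, and there at the two contacts that are to become bonds and at the carbon-oxygen bond that is to go. In the calculation, 1% into the stretch of the path in which the bonds change, the electronic energy at B3LYP-D3(BJ)/def2-SVP in the gas phase stands at 28.6 kcal/mol above the minimum at the reactant end of the path; C7-C9 is 2.18 Å long (bond order 0.07), C6-O8 is 2.34 Å long (0.03), C7-O8 is 1.41 Å long (0.96).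

The next thing to settle is the position of the saddle point on this stretch. The computed path shows that the transition state lies at 45% of the stretch of the path in which the bonds change, and judged by how far the bond changes have come, the transition state is central. What about the two bonds that involve C7 there? The bond orders say that at the transition state, C7-C9 is further along than C7-O8.

Beyond the saddle point the place to look is the product side of the stretch. The quantities of interest are the length of the closing ring bond, the distance from O8 to its new partner C6, and what remains between O8 and C7. On this side, 75% into the stretch of the path in which the bonds change, the electronic energy at B3LYP-D3(BJ)/def2-SVP in the gas phase stands at 62.8 kcal/mol above the minimum at the reactant end of the path; C7-C9 is 1.50 Å long (bond order 0.92), C6-O8 is 1.79 Å long (0.61), C7-O8 is 2.13 Å long (0.11).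

Now the sequence of the two new bonds. By the calculation, C7-C9 is half changed at 33% of the stretch of the path in which the bonds change, while C6-O8 is half changed at 57% of that stretch. As for the sequence itself, along the path C6-O8 lags behind C7-C9. Is there a pause anywhere on the way? The bond orders indicate that along the path the bonds change in one stage.

There remains the height of the saddle point. The path's own level yields a 76.0 kcal/mol barrier in electronic energy above the minimum at the reactant end of the path at B3LYP-D3(BJ)/def2-SVP in the gas phase. A single-point energy on the same geometries gives an 80.2 kcal/mol barrier in electronic energy above the minimum at the reactant end of the path at ωB97M-V/def2-TZVP//B3LYP-D3(BJ)/def2-SVP in the gas phase.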